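I start with the drawing. Here is the cyano member: `C/[N+:8]([CH2-:3])=[CH:6]/C#N.N#CC[N:9]=[CH2:1]>>C[N:8]1[CH2:3][N:9](CC#N)[CH2:1][C@H:6]1C#N`. Here is the isopropyl member: `CC(C)/[CH:6]=[N+:8](/C)[CH2-:3].N#CC[N:9]=[CH2:1]>>CC(C)[C@@H:6]1[N:8](C)[CH2:3][N:9](CC#N)[CH2:1]1`. The imine partner is `[CH2:1]=[N:9]CC#N` in both. Its C1 is a bare methylene end, and its N9 carries the cyanomethyl group. In the dipole, N8 carries a methyl group and stands between C3 and C6. C3 is a bare methylene end too. C6 carries the group I am looking at: cyano in one member, isopropyl in the other. Two bonds form, C6-C1 and C3-N9. C1-N9 and C6-N8 each drop to a single bond. The product ring has five atoms: N8, C3, N9, C1 and C6.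

So the change sits directly on C6, an atom that gains a bond. C3, the other end of the dipole, is drawn alike in both members. Three things are open. How high is each barrier? Does C6-C1, on the changed atom, respond? Does C3-N9 respond as well?

I fix the terms before any energy: unless something else is named, barriers are counted from the separated molecules and given in electronic energy, in the gas phase, at ωB97M-V/def2-TZVP//B3LYP-D3(BJ)/def2-SVP. The barrier comes next. In the calculation, from the cyano member to the isopropyl member the barrier in electronic energy above the separated molecules at ωB97M-V/def2-TZVP//B3LYP-D3(BJ)/def2-SVP in the gas phase goes down by 2.2 kcal/mol, from -0.8 kcal/mol to -3.0 kcal/mol.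

I turn to the transition states and fix one more term: by bond order is meant the Wiberg bond order in the IAO basis, at B3LYP-D3(BJ)/def2-SVP. On position along the path, the transition state is early in both members. I take C6-C1 now, the bond on the changed atom. In the optimised structures, C6-C1 at the transition state of the isopropyl member, 2.28 Å, is longer than that bond at the transition state of the cyano member, 2.24 Å. How far has this bond come? C6-C1 stands at 35% of its change in bond order at the transition state of the cyano member, and C6-C1 stands at 30% of its change in bond order at the transition state of the isopropyl member.

Then C3-N9, at the other end of the dipole. For this bond, C3-N9 at the transition state of the cyano member, 2.26 Å, is shorter than that bond at the transition state of the isopropyl member, 2.51 Å. In bond order, the share of its change in bond order that C3-N9 has made at the transition state of the cyano member, 30%, is larger than that at the transition state of the isopropyl member, 19%.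

Now the end of the step. Each product holds the ring of five atoms, with the varied group still on C6. For the whole step, the reaction energy in electronic energy between the separate, relaxed molecules of the two sides at ωB97M-V/def2-TZVP//B3LYP-D3(BJ)/def2-SVP in the gas phase for the isopropyl member, -65.6 kcal/mol, is lower than that for the cyano member, -56.3 kcal/mol. The calculation has a second pair of barriers: the barrier in electronic energy above the separated molecules at B3LYP-D3(BJ)/def2-SVP in the gas phase for the isopropyl member, -7.4 kcal/mol, is lower than that for the cyano member, -3.2 kcal/mol.

Does the C3-N9 distance go along with the barrier here?

In this pair the lower barrier in electronic energy above the separated molecules at ωB97M-V/def2-TZVP//B3LYP-D3(BJ)/def2-SVP in the gas phase goes with the longer C3-N9 distance at the transition state.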